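`c1cc(cc[c:6]1[C:1]([NH:7][c:2]1[cH:4]n(C(C)=O)c2c1cccc2)=[O:5])CC`

Beside the bond C1-N7 sit a carbonyl oxygen, O5, and a benzene ring attached through C6 on the carbon side, and a hydrogen, H7, and an indole ring system attached through C2 on the nitrogen side. The whole molecule is `c1cc(cc[c:6]1[C:1]([NH:7][c:2]1[cH:4]n(C(C)=O)c2c1cccc2)=[O:5])CC`. The benzene ring carries an ethyl group opposite C6, and the indole nitrogen carries an acetyl group, while C4 is the ring carbon bonded to C2 and facing that nitrogen. The motion is a rotation around the bond from carbon to nitrogen of an N-aryl amide. The drawing leaves several matters open. Which atom holds the side of O5 at each end of the turn? How far does C1-N7 stretch on the way over? Does N7 stay flat throughout? Do the benzene and indole groups keep still while the bond turns? What does the crossing cost, and where does the step finish? The shape at each stage answers these in turn. Energies and geometries were obtained with OrbMol v2 (a neural network potential). The side of O5 is held by C2 at the start and by H7 at the end. The dihedral angle O5-C1-N7-H7 goes from about 175° through 70° in the transition state to about 0°. The dihedral angle O5-C1-N7-C2 reads -58° at the transition state, against about 0° at the start and about -160° at the end. At the saddle point C2 and H7 straddle the carbonyl plane and lean toward O5. The bonds around the carbonyl carbon come next. At the start C1-N7 is 1.37 Å, at the saddle point 1.45 Å, at the end 1.38 Å. C1-C6 passes from 1.50 Å through 1.48 Å at the saddle point to 1.50 Å. C1-O5 measures 1.20 Å at the saddle, against 1.22 Å at the start and 1.22 Å at the end. Attention then passes to the nitrogen. At the saddle point the angle sum at N7 comes to about 340°; it is 360° at the start and 357° at the end. Only one of the two paths over the top was calculated. The attached ring groups join the motion. The group joined through C6-C1 turns as well, and the group joined through N7-C2 turns as well. The departure from flat about N7-C2 reads about 5° at the saddle, against about 0° at the start and about 50° at the end. The energies complete the account. The measure is gas-phase electronic energy, from the first minimum. The crossing from the start to the saddle point meets a 14.7 kcal/mol barrier. The path started from one initial conformer. The step ends 2.2 kcal/mol above its start, and the saddle point then stands at 12.5 kcal/mol for the reverse step. All of these values come from a single model. The potential was trained to match ωB97M-V in def2-TZVPD.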